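How does this step run, `Fc1c(F)c(F)c(-[c:4]2[n:6][n:7][cH:2][n:11][n:1]2)c(F)c1F.[CH:3]#[CH:9]>>Fc1c(F)c(F)c([C@@:4]23[N:6]=[N:7][C@@H:2]([N:11]=[N:1]2)[CH:9]=[CH:3]3)c(F)c1F`, and where along the path does its transition state stand?

The forecaster thought that the four nitrogens of the six-membered ring would pull density away from its two carbons, so electrons should flow from the alkyne into the low empty orbital of the ring. The step drawn here, read from left to right, is a Diels-Alder reaction of an azine with an alkyne. Partner A is `Fc1c(F)c(F)c(-[c:4]2[n:6][n:7][cH:2][n:11][n:1]2)c(F)c1F`, which bears N1, C2, C4, N6, N7 and N11, and partner B is `[CH:3]#[CH:9]`, which bears C3 and C9.

Let us read the drawing slowly. C4 bears the pentafluorophenyl group, and C2 bears a hydrogen. The two new bonds are C4-C3 and C2-C9. In the product as drawn, N1-N11 and N6-N7 are double bonds, C4-N1, C4-N6, N11-C2 and N7-C2 are single bonds, and C3-C9 is a double bond.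

The forecaster reasoned that the pentafluorophenyl group would lower the empty orbital further and help the barrier. It expected the alkyne to hold the barrier back, with no activating substituent and a stiff triple bond that would have to bend. The forecaster expected the two forming bonds to differ. It reasoned that the twisted aryl group on C4 would hinder approach at that end. It thought that C9 could reach the bare C2 freely. The forecaster concluded that C2-C9 should be the shorter distance and C4-C3 the longer one. The forecaster reasoned that an exothermic step would keep the transition state from being late. It thought that bending the alkyne would keep it from being very early. The forecaster concluded that the transition state should be central.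

Now let us turn to the calculation. The path runs in one stage, and the saddle point on it has a single imaginary frequency of 508i cm-1. Take the new bond at the carbon bearing the aryl group. The optimised structure has C4-C3 at 2.25 Å at the transition state. The forecast of 2.32 Å for C4-C3 is 0.07 Å longer than the calculated value and counts as a hit. At the opposite side of the ring, the calculation has C2-C9 at 2.10 Å. The forecast of 2.18 Å for C2-C9 is 0.08 Å longer than the calculated value and counts as a hit. Both bonds close in the product, which shows C4-C3 at 1.49 Å at the product end of the path and C2-C9 at 1.48 Å. The motion through the saddle point uses both of them: C4-C3 makes up 40% of the stretching of the two forming bonds in the imaginary mode, and C2-C9 makes up 60% of the stretching of the two forming bonds in the imaginary mode.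

Next comes the question of energy. The setting, unless another is named: electronic energy, ωB97X-D/def2-TZVP//B3LYP-D3(BJ)/def2-SVP, the gas phase, with a barrier measured from the separated molecules. Between the two sides of the drawing the calculation sets a reaction energy of -37.3 kcal/mol at ωB97X-D/def2-TZVP//B3LYP-D3(BJ)/def2-SVP in the gas phase, in electronic energy, between the separate, relaxed molecules of the two sides. Reaching the saddle point takes a 20.7 kcal/mol barrier at ωB97X-D/def2-TZVP//B3LYP-D3(BJ)/def2-SVP in the gas phase, in electronic energy, above the separated molecules. The blind forecast of 19.0 kcal/mol for the barrier in electronic energy above the separated molecules at ωB97X-D/def2-TZVP//B3LYP-D3(BJ)/def2-SVP in the gas phase lies 1.7 kcal/mol under the calculated value and counts as a hit.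

What about the orbitals of the two partners? The gap from the HOMO of partner B to the LUMO of partner A at B3LYP-D3(BJ)/def2-SVP, 4.6 eV, is smaller than the gap from the HOMO of partner A to the LUMO of partner B at B3LYP-D3(BJ)/def2-SVP, 7.9 eV. For the charges and the bonds at the saddle point, charges are IAO charges and bond orders are Wiberg bond orders in the IAO basis, at B3LYP-D3(BJ)/def2-SVP. Partner A has taken up 0.10 e of charge at the transition state, and partner B has given up 0.10 e of charge at the transition state.

Now look at the bonds one group at a time. Turning to the new bonds, the bond order of C4-C3 at the transition state, 0.29, is smaller than that of C2-C9, 0.36. Around C4 the ring has a C4-N1 bond order of 1.24 at the transition state and a C4-N6 bond order of 1.23. Around C2 it has an N11-C2 bond order of 1.24 and an N7-C2 bond order of 1.24. The two nitrogen-nitrogen bonds show an N1-N11 bond order of 1.60 and an N6-N7 bond order of 1.61, and the alkyne shows a C3-C9 bond order of 2.54.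

That leaves your question of where the saddle point stands. C4-C3 has made 28% of its change in bond order, and C2-C9 has made 34% of its change in bond order. On average the two forming bonds stand at 31% of their change in bond order, with a synchronicity of 0.90 at the transition state. The blind forecast that the transition state would be central does not hold: the transition state is early.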